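In `N[CH:6](N)[CH:3](N)[NH:4][NH2:7]>>[H]/[N:7]=[NH+:4]/[CH-:3]N.N[CH2:6]N`, C6-H7 forms. C3-C6 breaks, and N7-H7 breaks. A carbon-hydrogen bond forms, a carbon-carbon bond breaks, a hydrogen-nitrogen bond breaks and a nitrogen-nitrogen single bond becomes a double bond: this pattern the step shares with the other members of its class, steps that start from one molecule, all from a public data set, all recomputed alike. In the steps of one class the same bonds change and the same ones share an atom; the members have at most 10 non-hydrogen atoms.

The reactant `[NH2:7][NH:4][CH:3](N)[CH:6](N)N` is a two-carbon chain with nitrogen on both carbons. C6 carries two amino groups and one hydrogen, and it is joined to C3. C3 carries one amino group, one hydrogen and a hydrazine unit, attached through N4. N4 carries one hydrogen and is bonded to N7, the end nitrogen of the chain, which carries two hydrogens, one of them H7. In this step H7 leaves N7 and ends on C6, the carbon whose bond to C3 breaks, and one molecule gives two. The fragment that takes up H7 is diaminomethane, `N[CH2:6]N`, in which C6 now bears two hydrogens beside its two amino groups. The other fragment, `[H]/[N:7]=[NH+:4]/[CH-:3]N`, is new in its nitrogen-nitrogen double bond, drawn between N4 and N7. N7 now bears a single hydrogen, N4 bears a formal positive charge, and C3, bonded to N4, bears a formal negative charge.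

On geometries from B3LYP-D3(BJ)/def2-SVP throughout: electronic energies in the gas phase, with barriers from the minimum at the reactant end of the path. Between B3LYP/def2-SVP and B3LYP-D3(BJ)/def2-SVP this step's barrier moves by -0.2 kcal/mol: from 56.0 kcal/mol to 55.8 kcal/mol. For that change the class's median is -0.4 kcal/mol over 57 steps computed alike; eight of ten lie between -0.9 kcal/mol and +0.3 kcal/mol; this step lies inside that span. A small median move, -0.4 kcal/mol: the allowance is what to mind; what carries over to a next step computed alike is the barrier at B3LYP/def2-SVP plus the class's median, with an allowance of 0.7 kcal/mol, as an estimate of the barrier at B3LYP-D3(BJ)/def2-SVP: it held in eight of ten or more of these steps. Two distances for this step: 0.2 kcal/mol between its barriers at B3LYP/def2-SVP and at B3LYP-D3(BJ)/def2-SVP as they stand, 0.2 kcal/mol once the median is added (55.6 kcal/mol): the latter is within the allowance. This step is one of the 57 steps counted. On the same geometries the more reliable ωB97M-V/def2-TZVP gives this step a barrier of 65.4 kcal/mol.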